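`FC(F)(F)[C:3]([CH:10]=[C:9]=[O:8])=[O:6].C1C[C:5](=[O:7])C1>>FC(F)(F)[C:3]1=[CH:10][C:9](=[O:8])[O:7][C:5]2(CCC2)[O:6]1`

`C[Si](C)(C)[C:3](=[O:6])[CH:10]=[C:9]=[O:8].C1C[C:5](=[O:7])C1>>C[Si](C)(C)[C:3]1=[CH:10][C:9](=[O:8])[O:7][C:5]2(CCC2)[O:6]1`

The two reactions shown share their class: either one, taken from left to right as drawn, is a [4+2] cycloaddition of an alpha-oxoketene with a carbonyl compound to a 1,3-dioxin-4-one.

The single change between the two reactions is the group on C3: a trifluoromethyl group in the trifluoromethyl member, a trimethylsilyl group in the trimethylsilyl member. On the left-hand side of each reaction stand two molecules. One is an open-chain alpha-oxoketene, in which the ketone carbon C3 bears O6 and is joined through C10 to the ketene carbon C9, which bears O8. The other is cyclobutanone, whose carbonyl carbon C5 bears O7. On the right-hand side stands one molecule: a six-membered ring of C3, C10, C9, O7, C5 and O6, with C5 shared as the spiro atom with the four-membered carbon ring. In both members, O6-C5 and C9-O7 are the new bonds, and they close the ring. No pair of atoms bonded on the left-hand side is parted on the right-hand side. O6-C3, C10-C9 and C5-O7 each drop to a single bond, and C3-C10 rises to a double bond. The changed group sits on C3 on both sides, on an atom whose own bonds change. That atom is next to O6 and C10, and two bonds from C5 and C9 on the right-hand side.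

Either member's reaction energy is a difference between the separate, relaxed molecules of the two sides: right-hand side less left-hand side; which member has the lower, that is the more negative, reaction energy is said only for differences above 1.0 kcal/mol; gas phase and electronic energy are common to the four reaction energies; reactants and products keep the structures optimised at B3LYP-D3(BJ)/def2-SVP, at whichever level their energy is computed.

For the reaction energy at B3LYP/def2-SVP the calculation returns -23.6 kcal/mol for the trifluoromethyl member and -26.8 kcal/mol for the trimethylsilyl member, so that the trimethylsilyl member lies 3.2 kcal/mol lower.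

The trifluoromethyl member has a reaction energy of -29.9 kcal/mol at B3LYP-D3(BJ)/def2-SVP, the trimethylsilyl member one of -33.9 kcal/mol; the trimethylsilyl member's reaction energy is the lower of the two, by 4.0 kcal/mol.

The trimethylsilyl member's reaction energy less the trifluoromethyl member's equals the energy of an exchange on paper, in which the trimethylsilyl member's reaction runs forwards and the trifluoromethyl member's backwards.

From B3LYP/def2-SVP to B3LYP-D3(BJ)/def2-SVP, -6.3 kcal/mol is the shift of the trifluoromethyl member's reaction energy and -7.1 kcal/mol that of the trimethylsilyl member's; the difference reads -3.2 kcal/mol at B3LYP/def2-SVP and -4.0 kcal/mol at B3LYP-D3(BJ)/def2-SVP and so changes by 0.8 kcal/mol.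

The count for this class covers 824 pairs built from 468 reactions: one reaction energy shifts by 5.6 kcal/mol and a pair's difference by 0.5 kcal/mol (median sizes); in eight pairs out of ten the difference changes by 1.1 kcal/mol at most; of 568 pairs with a lower member at B3LYP/def2-SVP, that member is still the lower at B3LYP-D3(BJ)/def2-SVP in 499, the other one in 1, and the call is too close in 68; that count includes this pair.

If a further pair from the class is to be judged, take the difference at B3LYP-D3(BJ)/def2-SVP to be its value at B3LYP/def2-SVP: within 1.1 kcal/mol of that value eight times out of ten; the ranking is kept in 499 of 568 ranked pairs; for a single reaction energy the median shift is 5.6 kcal/mol, two times the difference's 0.5 kcal/mol or more; the counts compare one setting with the other and give no verdict on either level.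

Held against that rule, this pair's difference changes by 0.8 kcal/mol, within the rule's 1.1 kcal/mol; at B3LYP/def2-SVP as at B3LYP-D3(BJ)/def2-SVP, the lower reaction energy belongs to the trimethylsilyl member.

How often such an estimate holds was counted on some computed cases of the class; for further cases it may hold less often.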